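How high is the barrier of this step, if one and the same saddle point can be quoted as several different numbers?

Let us begin with the drawing, before any energy: `C/[N:3]=[C:9](C)/[CH:6]=[C:4](/c1ccoc1)[CH3:8]>>C[NH:3]/[C:9](C)=[CH:6]\[C:4](c1ccoc1)=[CH2:8]`. On the left, N3 carries a methyl group and is double-bonded to C9. C9 carries another methyl group and is joined to C6, which has one hydrogen and is double-bonded to C4. C4 carries a furan ring and the methyl carbon C8, and H8 is one of the hydrogens on C8. Now compare the right side. The bond H8-C8 breaks and the bond H8-N3 forms. C8-C4 rises to a double bond, and so does C6-C9. C4-C6 drops to a single bond, and so does C9-N3.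

As drawn, from left to right, this step is a [1,5] sigmatropic shift of hydrogen from a methyl group, cis to the imine carbon and facing the lone pair of nitrogen, to the nitrogen of a 1-azadiene, giving a dienamine.

Someone with only these structures could still estimate the answer, and a forecaster tried. The forecaster reasoned that a carbon-hydrogen bond would have to be largely broken at the saddle point. It expected the migrating hydrogen to be costly to share between two distant atoms. It expected the nitrogen lone pair to lower that cost somewhat against an all-carbon case. For the overall energy, the forecaster reasoned that the bonds lost would be worth a little more than the bonds gained. It expected the conjugation of the nitrogen lone pair in the product to recover part of that loss. The product should then lie above the reactant.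

Now we need a convention. Unless the sentence names something else, read every energy as electronic energy at ωB97M-V/def2-TZVP on geometries from B3LYP-D3(BJ)/def2-SVP in the gas phase and every barrier as measured from the reactant at its lowest located minimum.

For the saddle point, the calculation gives a barrier of 26.0 kcal/mol above the reactant at its lowest located minimum, in electronic energy at ωB97M-V/def2-TZVP//B3LYP-D3(BJ)/def2-SVP in the gas phase. The blind forecast of 31.0 kcal/mol for the barrier in electronic energy above the reactant at its lowest located minimum at ωB97M-V/def2-TZVP//B3LYP-D3(BJ)/def2-SVP in the gas phase turned out 5.0 kcal/mol too high.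

That number is the starting point, and each kind of energy below is a separate answer to your question. Next in line comes a barrier of 23.4 kcal/mol above the reactant at its lowest located minimum, in electronic energy with zero-point energy at ωB97M-V/def2-TZVP//B3LYP-D3(BJ)/def2-SVP in the gas phase.

The enthalpy of activation is the enthalpy of the saddle point minus the enthalpy of the reactant, so it describes the heat needed to reach the saddle point at a given temperature. Its value here is a barrier of 22.6 kcal/mol above the reactant at its lowest located minimum, in enthalpy at ωB97M-V/def2-TZVP//B3LYP-D3(BJ)/def2-SVP in the gas phase. The step then has a barrier of 25.1 kcal/mol above the reactant at its lowest located minimum, in free energy (harmonic, 1 atm) at ωB97M-V/def2-TZVP//B3LYP-D3(BJ)/def2-SVP in the gas phase. Treating the low modes separately brings us to a barrier of 24.4 kcal/mol above the reactant at its lowest located minimum, in free energy (low modes after Grimme, 1 atm) at ωB97M-V/def2-TZVP//B3LYP-D3(BJ)/def2-SVP in the gas phase. A change of standard state leads to a barrier of 25.1 kcal/mol above the reactant at its lowest located minimum, in free energy (harmonic, 1 M) at ωB97M-V/def2-TZVP//B3LYP-D3(BJ)/def2-SVP in the gas phase. The same change with the low modes treated separately leaves a barrier of 24.4 kcal/mol above the reactant at its lowest located minimum, in free energy (low modes after Grimme, 1 M) at ωB97M-V/def2-TZVP//B3LYP-D3(BJ)/def2-SVP in the gas phase.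

Now keep the structures and change the method instead. On the geometries optimised at B3LYP-D3(BJ)/def2-SVP, the saddle point's and those of the minima on both sides, the barrier in electronic energy above the reactant at its lowest located minimum in the gas phase comes to 22.4 kcal/mol at B3LYP-D3(BJ)/def2-SVP, 25.1 kcal/mol at M06-2X/6-311+G(d,p), 25.4 kcal/mol at ωB97X-D/def2-TZVP and 26.0 kcal/mol at ωB97M-V/def2-TZVP. Two of these values can also be written as differences. With B3LYP-D3(BJ)/def2-SVP as the reference, M06-2X/6-311+G(d,p)//B3LYP-D3(BJ)/def2-SVP gives a barrier, counted from the reactant at its lowest located minimum, that is 2.7 kcal/mol higher, in electronic energy in the gas phase. With B3LYP-D3(BJ)/def2-SVP as the reference, ωB97X-D/def2-TZVP//B3LYP-D3(BJ)/def2-SVP gives a barrier, counted from the reactant at its lowest located minimum, that is 3.0 kcal/mol higher, in electronic energy in the gas phase.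

Finally, where does the step lead? It ends at `C=C(/C=C(/C)NC)c1ccoc1`. The path shows a 2.4 kcal/mol reaction energy between the minima at the two ends of the path, in electronic energy at B3LYP-D3(BJ)/def2-SVP in the gas phase. The step has a 2.2 kcal/mol reaction energy between the minima at the two ends of the path, in electronic energy at ωB97M-V/def2-TZVP//B3LYP-D3(BJ)/def2-SVP in the gas phase. The two species have a 1.5 kcal/mol reaction energy between the reactant and the product, each at its lowest located minimum, in electronic energy at ωB97M-V/def2-TZVP//B3LYP-D3(BJ)/def2-SVP in the gas phase. The blind forecast of 2.0 kcal/mol for the reaction energy in electronic energy between the reactant and the product, each at its lowest located minimum at ωB97M-V/def2-TZVP//B3LYP-D3(BJ)/def2-SVP in the gas phase turned out 0.5 kcal/mol too high, which counts as a hit.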